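What sits at the reacting atoms of these two molecules, and which bonds change between them?

Let us take that slowly, and start with the groups on the reacting atoms in the drawing: `CC(=O)Oc1ccc([C:9]#[N+:3][S-:5])cc1.[CH2:2]=[CH2:7]>>CC(=O)Oc1ccc([C:9]2=[N:3][S:5][CH2:7][CH2:2]2)cc1`. As drawn, from left to right, this step is a 1,3-dipolar cycloaddition of a nitrile sulfide to an alkene.

The nitrile sulfide, `CC(=O)Oc1ccc([C:9]#[N+:3][S-:5])cc1`, carries its reacting chain on a benzene ring. C9 is bonded directly to a ring carbon, and the ring carbon opposite bears the oxygen of an acetate ester. From C9 the chain runs to N3 by a triple bond and on to S5 by a single bond. N3 carries the formal positive charge and S5 the formal negative one, and S5 ends the chain, with nothing further attached to it. The other molecule, `[CH2:2]=[CH2:7]`, is ethene: C2 and C7 are two methylene ends joined by a double bond, each bearing two hydrogens and no substituent.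

Now to the changes, which you can follow atom by atom. Two bonds form. C9-C2 links the carbon on the benzene ring to one methylene end, and S5-C7 links the sulfur to the other. C2-C7 drops to a single bond. C9-N3, a triple bond in the nitrile sulfide, is a double bond in the product, `CC(=O)Oc1ccc([C:9]2=[N:3][S:5][CH2:7][CH2:2]2)cc1`, where neither N3 nor S5 carries a formal charge. In that product C9, N3, S5, C7 and C2 make up a five-membered ring.

No structure was relaxed in a solvent model: each such model acts on the gas-phase geometries as they are; the level is B3LYP-D3(BJ)/def2-SVP throughout, and the kind of energy is electronic; barriers are heights above the separated molecules. This step's barrier is 3.9 kcal/mol in the gas phase and 5.1 kcal/mol in a conductor-like polarizable continuum model of toluene: the change of medium shifts the barrier by +1.2 kcal/mol. Among the steps counted for the class, 570 in all, the median shift of the barrier is +1.4 kcal/mol; eight of ten lie between +0.9 kcal/mol and +2.3 kcal/mol; this step belongs to those counted and lies within that span. For a further step that belongs to this class, the class's rule gives that step's barrier in the conductor-like model of toluene as the one in the gas phase plus 1.4 kcal/mol; the margin on that is 0.9 kcal/mol, the farthest that the span runs from its median; such a margin leaves the continuum model's own error aside; the margin of this class is larger than half of its median shift (0.9 kcal/mol against 1.4 kcal/mol): in eight of ten counted steps the barrier shifts the same way, by +0.9 kcal/mol at one end and +2.3 kcal/mol at the other. This step's barrier by the rule is 3.9 kcal/mol plus 1.4 kcal/mol, which is 5.3 kcal/mol; computed in the conductor-like model of toluene, the barrier is 5.1 kcal/mol, and that leaves 0.2 kcal/mol, inside the margin; the barrier in the gas phase, left as it is, lies 1.2 kcal/mol from the value computed in the conductor-like model of toluene.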